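`C[N:5]=[N+:8]=[N-:2].CC[C:6](C)=[CH2:3]>>CC[C@:6]1(C)[N:2]=[N:8][N:5](C)[CH2:3]1`

`COC[N:5]=[N+:8]=[N-:2].CC[C:6](C)=[CH2:3]>>CC[C@:6]1(C)[N:2]=[N:8][N:5](COC)[CH2:3]1`

The two reactions shown share their class: either one, taken from left to right as drawn, is a 1,3-dipolar cycloaddition of an azide to an alkene.

Both the methyl member and the methoxymethyl member start from the same alkene, whose double bond joins C3, a methylene end, to C6, the carbon with a methyl and an ethyl group. On the left-hand side of each reaction this alkene stands beside an azide, a separate molecule with the chain N5, N8, N2, where N8 carries a plus charge and N2 a minus charge. The right-hand side of each is one molecule, a ring of five atoms with no formal charges: N5, N8, N2, C6 and C3. Two bonds are new there: N5-C3 forms and N2-C6 forms. The double bond C3-C6 drops to a single bond, and the double bond N5-N8 drops to a single bond. The changed group sits on N5 on both sides, directly on an atom whose bonds change. In the methyl member it is a methyl group. In the methoxymethyl member it is a methoxymethyl group: its methylene carbon stands on N5, its oxygen is two bonds from N5, and its end methyl stands beyond the oxygen.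

Reactants and products keep their gas-phase structures, and the solvent model is applied to these in a single-point calculation; what is compared throughout is the electronic reaction energy at B3LYP-D3(BJ)/def2-SVP; both reaction energies are defined alike: the difference between the separate, relaxed molecules of the two sides, with the left-hand side subtracted; reaction energies are ranked with their signs, the more negative being the lower, and not ranked at 1.0 kcal/mol or less apart.

Taken in the gas phase, the reaction energy is -29.7 kcal/mol in the methyl member's case and -30.8 kcal/mol in the methoxymethyl member's: a difference of 1.1 kcal/mol, and the methoxymethyl member lies lower.

In a conductor-like polarizable continuum model of acetonitrile the methyl member shows a reaction energy of -31.2 kcal/mol, the methoxymethyl member one of -31.9 kcal/mol; with a difference of 0.7 kcal/mol no lower member is named.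

The methoxymethyl member's reaction energy less the methyl member's equals the energy of an exchange on paper, in which the methoxymethyl member's reaction runs forwards and the methyl member's backwards.

Between the gas phase and the conductor-like model of acetonitrile the shifts in reaction energy are -1.5 kcal/mol for the methyl member, -1.1 kcal/mol for the methoxymethyl member; the difference reads -1.1 kcal/mol in the gas phase and -0.7 kcal/mol in the conductor-like model of acetonitrile and so changes by 0.4 kcal/mol.

In this class, where 837 pairs of 758 reactions are counted, the median sizes are 1.0 kcal/mol for the shift of a reaction energy and 0.5 kcal/mol for the change of a difference; in eight pairs out of ten the change stays at 1.3 kcal/mol or less; 574 pairs can be ranked in the gas phase, and in the conductor-like model of acetonitrile the ranking is unchanged in 505, reversed in 8 and lost, as too close, in 61; the pairs counted for the class include this pair.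

For one more pair from the class, the difference in the conductor-like model of acetonitrile can be put equal to the one in the gas phase, a rule that is off by 1.3 kcal/mol or less eight times out of ten; the lower member stays the lower in 505 of 574 pairs that can be ranked; for a single reaction energy the median shift is 1.0 kcal/mol: at least twice a difference's 0.5 kcal/mol; agreement between the two settings is counted; the accuracy of the continuum model is a separate matter.

This pair: a change of 0.4 kcal/mol in the difference, within the 1.3 kcal/mol that covers eight pairs in ten; and a ranking is possible in the gas phase (the methoxymethyl member lower) but not in the conductor-like model of acetonitrile.

How often such an estimate holds was counted on some computed cases of the class; for further cases it may hold less often.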